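`Clc1ccc([CH2:8]/[CH:2]=[CH:4]\[CH:9]=[CH2:6])cc1`

A para-chlorophenyl group stands on C8, the one saturated carbon of the open chain, and C8 carries two hydrogens, one of them named H8, in the reaction as drawn: `Clc1ccc([CH2:8]/[CH:2]=[CH:4]\[CH:9]=[CH2:6])cc1>>Clc1ccc(/[CH:8]=[CH:2]/[CH:4]=[CH:9]\[CH3:6])cc1`. The step drawn here, read from left to right, is a [1,5]-sigmatropic hydrogen shift.

The reactant is a diene, and C8 separates it from the ring. C8 is bonded to C2, which opens a run of four alkene carbons: C2, C4, C9 and C6. The two double bonds of this run are C2-C4 and C9-C6, linked through the single bond C4-C9. The C2-C4 double bond is drawn cis, with C8 and C9 on the same side of it. C2, C4 and C9 each bear one hydrogen, and C6 is a methylene end with two hydrogens. The chlorine stands on the ring carbon para to the one bonded to C8, so it is attached to none of the five chain carbons.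

H8-C8 breaks and H8-C6 forms: H8 is bonded to C8 on the left of the arrow and to C6 on the right. The carbon skeleton keeps its connectivity, and the order of the atoms along the chain stays C8, C2, C4, C9, C6. Along that chain, C8-C2 rises to a double bond and C4-C9 rises to a double bond, while C2-C4 drops to a single bond and C9-C6 drops to a single bond. In the product, C6 is a methyl group and C8 bears the ring and one hydrogen; the new C8-C2 double bond is drawn trans, and the new C4-C9 double bond is drawn cis.

Counted from the reactant at its lowest located minimum; in this class one molecule passes through the saddle point; all at B3LYP-D3(BJ)/def2-SVP in the gas phase, the geometries and harmonic frequencies too. The energy that vibrations keep at absolute zero, the zero-point energy, differs between starting point and saddle point: that difference is added. This reaction's barrier: 31.0 kcal/mol in electronic energy, 28.2 kcal/mol with zero-point energy; the correction is -2.8 kcal/mol. 610 reactions of the class are counted: their median correction is -3.0 kcal/mol, and four of five run from -3.5 kcal/mol to -2.4 kcal/mol. A margin of 0.6 kcal/mol around the electronic barrier less 3.0 kcal/mol took in at least four in five of these reactions: keep it for a further reaction. Here: 28.0 kcal/mol with the median correction, 28.2 kcal/mol by the calculation: 0.2 kcal/mol apart, inside the margin.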